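We start with the ring of five reacting atoms at the saddle point, and to see those atoms we put the step on the board: `C[C:8](C)=[N+:9]=[N-:4].C[C:1](C)=[CH:3]C1CC1>>C[C:8]1(C)[N:9]=[N:4][C@@H:3](C2CC2)[C:1]1(C)C`. The step drawn here, read from left to right, is a 1,3-dipolar cycloaddition of a diazo compound to an alkene. Let us walk around the atoms as drawn. In the left-hand molecule C8 carries two methyl groups and is bonded to N9, and N9 is bonded to the terminal N4. In the right-hand molecule C1 also carries two methyl groups and is double-bonded to C3, and C3 bears a hydrogen and a three-membered carbon ring. Two bonds form: C8-C1 and N4-C3. C8-N9 drops to a single bond, and C1-C3 drops to a single bond.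

The saddle point and the minima on both sides are optimised at B3LYP-D3(BJ)/def2-SVP, in the gas phase, and every other level we write up is a single point on those structures. That leaves us with open questions. How high is the barrier at the level of the geometry? What do the other two levels give on those structures? And how far does each of them stand from the geometry's own level?

One convention for the whole board: what follows is electronic energy at B3LYP-D3(BJ)/def2-SVP in the gas phase, with each barrier counted from the separated molecules, wherever nothing else is named. For the optimised structures we start with a barrier of 14.7 kcal/mol above the separated molecules, in electronic energy at B3LYP-D3(BJ)/def2-SVP in the gas phase. We change the basis set next and write down a barrier of 13.9 kcal/mol above the separated molecules, in electronic energy at B3LYP-D3(BJ)/6-31G(d)//B3LYP-D3(BJ)/def2-SVP in the gas phase. The third entry on the board is a barrier of 25.1 kcal/mol above the separated molecules, in electronic energy at B3LYP/6-31G(d)//B3LYP-D3(BJ)/def2-SVP in the gas phase.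

What energy separates the product `CC1(C)N=N[C@@H](C2CC2)C1(C)C` from the two reactants? The calculation has a reaction energy that comes to -31.6 kcal/mol between the separate, relaxed molecules of the two sides, in electronic energy at B3LYP-D3(BJ)/def2-SVP in the gas phase. With the basis set changed we write a reaction energy that comes to -34.0 kcal/mol between the separate, relaxed molecules of the two sides, in electronic energy at B3LYP-D3(BJ)/6-31G(d)//B3LYP-D3(BJ)/def2-SVP in the gas phase. The third entry here is a reaction energy that comes to -22.0 kcal/mol between the separate, relaxed molecules of the two sides, in electronic energy at B3LYP/6-31G(d)//B3LYP-D3(BJ)/def2-SVP in the gas phase.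

Now we set each barrier beside the one at the geometry's own level, in the order of the board. Going from B3LYP-D3(BJ)/def2-SVP to B3LYP-D3(BJ)/6-31G(d)//B3LYP-D3(BJ)/def2-SVP, in electronic energy in the gas phase, moves the barrier, counted from the separated molecules, by 0.8 kcal/mol: the two values count as about the same. For the remaining level, going from B3LYP-D3(BJ)/def2-SVP to B3LYP/6-31G(d)//B3LYP-D3(BJ)/def2-SVP, in electronic energy in the gas phase, raises the barrier, counted from the separated molecules, by 10.4 kcal/mol.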